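`N#CC[N:1]=[N+:3]=[N-:5].CS(=O)(=O)/[CH:7]=[CH:8]/C`

Notes to self on the azide plus vinyl sulfone cycloaddition. The ring in which the bonds change has five atoms at the saddle point: N1, N3, N5 from the azide and C7, C8 from the alkene. The whole step is `N#CC[N:1]=[N+:3]=[N-:5].CS(=O)(=O)/[CH:7]=[CH:8]/C>>CS(=O)(=O)[C@H:7]1[N:1](CC#N)[N:3]=[N:5][C@@H:8]1C`.

Reading the partners as drawn. The azide `N#CC[N:1]=[N+:3]=[N-:5]` carries a cyanomethyl group on N1, and N5 is the free terminal nitrogen with the formal negative charge. The alkene `CS(=O)(=O)/[CH:7]=[CH:8]/C` has the methylsulfonyl group on C7 and a methyl group on C8, trans across the double bond.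

What has to happen to reach `CS(=O)(=O)[C@H:7]1[N:1](CC#N)[N:3]=[N:5][C@@H:8]1C`: N1-C7 forms and N5-C8 forms. That puts the substituted nitrogen next to the sulfonyl-bearing carbon, and the terminal nitrogen next to the methyl-bearing carbon. C7-C8 drops to a single bond. N1-N3 drops to a single bond too. N3 and N5 are still drawn with a double bond in the product, where the formal charges of the azide are gone. Nothing is drawn as breaking. The product contains a five-membered ring with three nitrogens in a row.

Geometries: the saddle point and the minima on both sides were optimised at B3LYP-D3(BJ)/def2-SVP in the gas phase. Every other level below is a single point on those geometries.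

Questions to keep open while going through. How high is the barrier at the geometry's own level? What does a change of basis set with the same functional do to it? What do the two other levels give? And how does the reaction energy come out at each of them?

Convention for the energies: what follows is electronic energy at B3LYP-D3(BJ)/def2-SVP in the gas phase wherever nothing else is named, with each barrier counted from the separated molecules.

Starting with the geometry's own level, the saddle point corresponds to a barrier in electronic energy above the separated molecules at B3LYP-D3(BJ)/def2-SVP in the gas phase that comes to 7.5 kcal/mol. Ring closure comes with a reaction energy in electronic energy between the separate, relaxed molecules of the two sides at B3LYP-D3(BJ)/def2-SVP in the gas phase that comes to -34.9 kcal/mol.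

Next, the same functional with the other basis set. On the same geometries this yields a barrier in electronic energy above the separated molecules at B3LYP-D3(BJ)/6-31G(d)//B3LYP-D3(BJ)/def2-SVP in the gas phase that comes to 8.8 kcal/mol. As a shift, going from B3LYP-D3(BJ)/def2-SVP to B3LYP-D3(BJ)/6-31G(d)//B3LYP-D3(BJ)/def2-SVP, in electronic energy in the gas phase, raises the barrier, counted from the separated molecules, by 1.3 kcal/mol. For the overall step I note a reaction energy in electronic energy between the separate, relaxed molecules of the two sides at B3LYP-D3(BJ)/6-31G(d)//B3LYP-D3(BJ)/def2-SVP in the gas phase that comes to -35.0 kcal/mol.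

Then the first of the two remaining levels. Here the calculation finds a barrier in electronic energy above the separated molecules at M06-2X/6-311+G(d,p)//B3LYP-D3(BJ)/def2-SVP in the gas phase that comes to 14.1 kcal/mol. Against the geometry's own level, going from B3LYP-D3(BJ)/def2-SVP to M06-2X/6-311+G(d,p)//B3LYP-D3(BJ)/def2-SVP, in electronic energy in the gas phase, raises the barrier, counted from the separated molecules, by 6.5 kcal/mol. The product side comes with a reaction energy in electronic energy between the separate, relaxed molecules of the two sides at M06-2X/6-311+G(d,p)//B3LYP-D3(BJ)/def2-SVP in the gas phase that comes to -36.9 kcal/mol.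

Finally the fourth level. On those geometries it comes with a barrier in electronic energy above the separated molecules at PBE0-D3(BJ)/def2-TZVP//B3LYP-D3(BJ)/def2-SVP in the gas phase that comes to 13.7 kcal/mol. The overall step has a reaction energy in electronic energy between the separate, relaxed molecules of the two sides at PBE0-D3(BJ)/def2-TZVP//B3LYP-D3(BJ)/def2-SVP in the gas phase that comes to -34.4 kcal/mol. For the shift, going from B3LYP-D3(BJ)/def2-SVP to PBE0-D3(BJ)/def2-TZVP//B3LYP-D3(BJ)/def2-SVP, in electronic energy in the gas phase, raises the barrier, counted from the separated molecules, by 6.1 kcal/mol.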